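We begin with what the forecaster saw: the structures, the bonds that change, the level, the medium and the question. What it never saw was any number of the calculation. We draw the step on the board: `C[N+:6]#[C-:8].CS[c:7]1[n:2][n:5][c:1](SC)[n:4][n:10]1>>CS[C@:7]12/[C:8](=[N:6]\C)[C@:1](SC)([N:5]=[N:2]1)[N:4]=[N:10]2`. The step drawn here, read from left to right, is a [4+1] cycloaddition of an isocyanide to a 1,2,4,5-tetrazine. Partner A is `[C-:8]#[N+:6]C`, which bears N6 and C8, and partner B is `CS[c:7]1[n:2][n:5][c:1](SC)[n:4][n:10]1`, which bears C1, N2, N4, N5, C7 and N10.

Let us read the drawing slowly. Partner B is a six-membered ring in which C1 and C7 stand opposite each other, each bearing a methylthio group, with N2, N5, N4 and N10 as the other four ring atoms. Partner A ends in C8, joined to N6, and N6 carries a methyl group. Two bonds form, C8-C7 and C8-C1, so C8 comes to bridge C1 and C7. In the drawn product N10-N4 and N5-N2 rise to double bonds and C8-N6 drops to a double bond. The ring bonds C7-N10, C7-N2, N4-C1 and C1-N5 drop to single bonds.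

Now the forecaster's line of thought. The forecaster thought that C8 would behave like a carbene, giving electrons to the ring and taking some back. The forecaster argued that the four ring nitrogens should keep the ring electron-poor, which would favour the approach of C8. It reasoned that the barrier should come from a balance: puckering the ring should cost energy, and two new carbon-carbon bonds should pay that cost back. On the lengths, the forecaster reasoned that one carbon bridging two atoms across a ring would have to come close to both before either bond was well formed. It expected both forming bonds to stay stretched beyond a bonding distance at the transition state. The forecaster expected one bond to be slightly shorter, since a carbene-like reagent should lean toward one partner. The forecaster concluded that stretched bonds and a partly folded ring would place the transition state in the middle of the path.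

Now we turn to the calculation. We begin at the saddle point, with a single imaginary frequency of 280i cm-1. The optimised structure has a C8-C7 distance of 1.98 Å at the transition state. The forecast of 2.30 Å for C8-C7 came out 0.32 Å too long. For the contact with C1, the calculation has a C8-C1 distance of 1.95 Å. The forecast of 2.20 Å for C8-C1 came out 0.25 Å too long. To measure these against the finished bonds, we set beside them a C8-C7 distance of 1.57 Å at the product end of the path and a C8-C1 distance of 1.58 Å.

We turn to the electrons, and the charges are IAO charges and the bond orders are of Wiberg's kind, in the IAO basis, at B3LYP-D3(BJ)/def2-SVP. The two forming bonds carry a bond order of 0.41 for C8-C7 at the transition state and a bond order of 0.44 for C8-C1. C8-C7 stands at 48% of its change in bond order, and C8-C1 stands at 52% of its change in bond order. On average the two forming bonds stand at 50% of their change in bond order. The blind forecast that the transition state would be central holds: the transition state is central.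

What about the course of the path? Along the path the bonds change in one stage, and along the path C8-C1 and C8-C7 change together. C8-C7 makes up 47% of the stretching of the two forming bonds in the imaginary mode, and C8-C1 makes up 53% of the stretching of the two forming bonds in the imaginary mode.

We walk around the ring next. The two nitrogen-nitrogen bonds carry a bond order of 1.63 for N10-N4 at the transition state and a bond order of 1.60 for N5-N2. The pair at C7 carries a bond order of 1.15 for C7-N10 and a bond order of 1.16 for C7-N2. The pair at C1 carries a bond order of 1.14 for N4-C1 and a bond order of 1.15 for C1-N5. Outside the ring we note a bond order of 2.47 for C8-N6.

Then we follow the charge. C8 carries -0.12 e on C8 at the reactant end of the path and 0.10 e on C8 at the transition state. Between the partners, partner A has given up 0.25 e of charge at the transition state, and partner B has taken up 0.25 e of charge at the transition state.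

Energies come next. What follows is enthalpy at ωB97X-D/def2-TZVP on geometries from B3LYP-D3(BJ)/def2-SVP in the gas phase wherever nothing else is named, with each barrier counted from the complex of the two partners. What does it take to bring the partners into the geometry of the saddle point? The electronic distortion energy of partner B at B3LYP-D3(BJ)/def2-SVP in the gas phase, 34.8 kcal/mol, is larger than that of partner A, 0.1 kcal/mol. Opposite that cost stands an electronic interaction energy of -17.3 kcal/mol between the two distorted partners at the transition state at B3LYP-D3(BJ)/def2-SVP in the gas phase. For the step as a whole we write a reaction energy in enthalpy between the minima at the two ends of the path at ωB97X-D/def2-TZVP//B3LYP-D3(BJ)/def2-SVP in the gas phase that comes to 8.5 kcal/mol.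

We look at the surroundings briefly. Going from the gas phase to the SMD (solvation model based on density) continuum model of acetonitrile at B3LYP-D3(BJ)/def2-SVP, in electronic energy, moves the barrier, counted from the separated molecules, by 0.3 kcal/mol, which counts as about the same. Going from the gas phase to the SMD (solvation model based on density) continuum model of toluene at B3LYP-D3(BJ)/def2-SVP, in electronic energy, raises the barrier, counted from the separated molecules, by 1.4 kcal/mol.

The barrier itself is the last entry on the board. Keeping the structures of the saddle point and of the minima on both sides as B3LYP-D3(BJ)/def2-SVP gave them, the barrier in enthalpy above the complex of the two partners in the gas phase is 25.0 kcal/mol at B3LYP-D3(BJ)/def2-SVP, 26.5 kcal/mol at B3LYP-D3(BJ)/def2-TZVP, 17.6 kcal/mol at PBE0-D3(BJ)/def2-SVP, 24.3 kcal/mol at ωB97X-D/def2-SVP and 26.2 kcal/mol at ωB97X-D/def2-TZVP. The blind forecast of 17.0 kcal/mol for the barrier in enthalpy above the complex of the two partners at ωB97X-D/def2-TZVP//B3LYP-D3(BJ)/def2-SVP in the gas phase came out 9.2 kcal/mol too low.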